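`CC(C)[C:6](=[CH2:7])[CH2:1][N+:4](C)(C)[O-:5]`

Two methyl groups and the oxygen O5 sit on the nitrogen N4, which is drawn with a positive charge against the negative charge on O5, and an isopropyl group sits on C6, the middle carbon of the allyl unit, in the reaction as drawn: `CC(C)[C:6](=[CH2:7])[CH2:1][N+:4](C)(C)[O-:5]>>CC(C)[C:6]([CH2:7][O:5][N:4](C)C)=[CH2:1]`. The step drawn here, read from left to right, is a [2,3]-Meisenheimer rearrangement of an allylic amine oxide. On the left stands one overall neutral molecule with two formal charges on neighbouring atoms. N4 holds four single bonds, to its two methyl groups, to O5 and to the methylene carbon C1. C1 is joined to C6, and C6 carries a double bond to the terminal methylene C7. On the right stands a molecule with no formal charges: N4 holds three single bonds, to the two methyl groups and to O5, and O5 is joined to C7. The new bond of the step is C7-O5, between the oxygen and the methylene end of the double bond on the left. C1-N4 is lost, and the two formal charges are gone from the drawing. C6-C1 rises to a double bond, and C1 is the terminal methylene of the product. C7-C6 drops to a single bond, and C7 stands between C6 and O5.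

The two levels differ in how the energy is computed, not in the structures: the geometries are those of B3LYP-D3(BJ)/def2-SVP; a reaction energy is the difference between the reactant and the product, each at its lowest located minimum; electronic energies in the gas phase are used throughout. From B3LYP-D3(BJ)/def2-SVP to B3LYP-D3(BJ)/def2-TZVP this step's reaction energy goes from -14.7 kcal/mol to -11.7 kcal/mol; that is a shift of +3.0 kcal/mol. Among the 91 steps counted for this class, the same change of level shifts the reaction energy by +3.5 kcal/mol in the median, by +2.6 kcal/mol to +4.5 kcal/mol in eight of ten; this step is among those counted and lies inside that span. For a further step of this class, the reaction energy at B3LYP-D3(BJ)/def2-TZVP is estimated as the one at B3LYP-D3(BJ)/def2-SVP plus 3.5 kcal/mol; 1.0 kcal/mol is the margin, as far as that span reaches from the median; it is the shift's spread that the margin measures: how near either level comes to the true value is another matter. On this step: -14.7 kcal/mol plus 3.5 kcal/mol gives -11.2 kcal/mol, against -11.7 kcal/mol at B3LYP-D3(BJ)/def2-TZVP; the two values lie 0.5 kcal/mol apart, inside the margin; if the 3.5 kcal/mol is left out, the gap comes to 3.0 kcal/mol.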